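Which bonds have to be made and broken in `Cl[C:8]#[N+:2][N-:9]c1ccccc1.O=C(C(F)(F)F)[CH:3]=[CH2:4]>>O=C(C(F)(F)F)[C@@H:3]1[N:9](c2ccccc2)[N:2]=[C:8](Cl)[CH2:4]1`, and how far does the barrier of this step move between two levels of calculation, set against other steps of its class?

The step drawn here, read from left to right, is a 1,3-dipolar cycloaddition of a nitrile imine to an alkene.

Two bonds have to be made, C8-C4 and N9-C3, and no pair of bonded atoms is parted. C4-C3 drops to a single bond.

The nitrile imine, `Cl[C:8]#[N+:2][N-:9]c1ccccc1`, reacts through a chain of three atoms: C8, N2 and N9. C8 carries a chlorine atom and no hydrogen, and it is triple-bonded to N2, which bears the formal positive charge. N9 bears the formal negative charge and a phenyl group. The two ends of this chain are C8 and N9.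

The alkene, `[CH2:4]=[CH:3]C(=O)C(F)(F)F`, is a ketone with a trifluoromethyl group on one side of its carbonyl carbon and a vinyl group on the other. Within the vinyl group, C3 is the inner carbon, bearing one hydrogen and the carbonyl carbon. C4 is the methylene end, bearing two hydrogens. The new bonds pair the ends crosswise: the chlorine-bearing C8 joins the methylene end C4, and the phenyl-bearing N9 joins C3, the carbon that holds the ketone.

What is new in the product, `O=C([C@H:3]1[CH2:4][C:8](Cl)=[N:2][N:9]1c1ccccc1)C(F)(F)F`, is a five-membered ring of C3, N9, N2, C8 and C4. The formal charges of the nitrile imine are gone. C8 bears its chlorine atom and a double bond within the ring, N9 is a neutral nitrogen with its phenyl group, C4 is a ring methylene, and C3 is a stereocentre as drawn, holding one hydrogen and the trifluoroacetyl group.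

On geometries from B3LYP-D3(BJ)/def2-SVP throughout: electronic energies in the gas phase, with barriers from the complex of the two partners. At B3LYP-D3(BJ)/def2-SVP the saddle point lies 9.0 kcal/mol below the separated molecules and above the complex to which they first bind, 9.5 kcal/mol below them: the barriers here count from that complex. One caution: in a basis of this size each partner borrows the other's basis functions once the two are close, which lowers the complex and the transition state by a few kcal/mol against the separated molecules (basis-set superposition). This step's barrier is 0.5 kcal/mol at B3LYP-D3(BJ)/def2-SVP and 2.2 kcal/mol at ωB97M-V/def2-TZVP: it moves by +1.7 kcal/mol. Of its class 285 steps are computed alike: for them that move has a median of +1.8 kcal/mol, and eight of ten lie between +0.5 kcal/mol and +3.1 kcal/mol: this step lies inside that span. What to allow for on a next step of this class computed alike: 1.3 kcal/mol around the barrier at B3LYP-D3(BJ)/def2-SVP with the class's median added, as in eight of ten or more of these steps. For this step too the sum came within the allowance: 2.3 kcal/mol, 0.1 kcal/mol from its barrier at ωB97M-V/def2-TZVP; with nothing added the two barriers lie 1.7 kcal/mol apart; this step is one of the 285 steps counted.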